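`C[C:8](c1ccccc1)=[N+:2]=[N-:9].N#C[C:7]#[C:1]C#N`

The ring in which the bonds change at the saddle point has five atoms, C8, N2, N9, C1 and C7, all of them marked in the reaction as drawn: `C[C:8](c1ccccc1)=[N+:2]=[N-:9].N#C[C:7]#[C:1]C#N>>C[C@@:8]1(c2ccccc2)[N:2]=[N:9][C:1](C#N)=[C:7]1C#N`. The step drawn here, read from left to right, is a 1,3-dipolar cycloaddition of a diazo compound to an alkyne. C8 is the carbon of the diazo group and carries the methyl group and the phenyl ring; N2 is the central nitrogen of that group and N9 the terminal one. C7 and C1 are the two inner carbons of the alkyne, and each bears one cyano group. Two bonds form, C8-C7 and N9-C1. C8-N2 drops to a single bond. C7-C1 is drawn triple in the alkyne and double in the product.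

The saddle point and the minima on both sides were optimised at B3LYP-D3(BJ)/def2-SVP in the gas phase; every other level in this discussion is a single point on those structures. What is the barrier to closing this ring at each level, and how far apart do the levels put it? What does the same series of levels give for the energy of the whole step? The discussion concerns these levels and this one saddle point, and it passes no judgement on which level is right. What follows is electronic energy at B3LYP-D3(BJ)/def2-SVP in the gas phase, with each barrier counted from the separated molecules, wherever nothing else is named.

Begin with the shifts, and with the level that differs in its basis set alone: from B3LYP-D3(BJ)/def2-SVP to B3LYP-D3(BJ)/def2-TZVP//B3LYP-D3(BJ)/def2-SVP the barrier, counted from the separated molecules, rises by 1.3 kcal/mol; both barriers are in electronic energy in the gas phase. Next comes a level with a basis set from another family: from B3LYP-D3(BJ)/def2-SVP to B3LYP/6-31G(d)//B3LYP-D3(BJ)/def2-SVP the barrier, counted from the separated molecules, rises by 7.8 kcal/mol (this shift includes the effect of dropping the dispersion correction); both barriers are in electronic energy in the gas phase. Two levels remain, each with a functional of its own. For the first of them, from B3LYP-D3(BJ)/def2-SVP to M06-2X/def2-TZVP//B3LYP-D3(BJ)/def2-SVP the barrier, counted from the separated molecules, rises by 3.5 kcal/mol; both barriers are in electronic energy in the gas phase. For the second, from B3LYP-D3(BJ)/def2-SVP to ωB97M-V/def2-TZVP//B3LYP-D3(BJ)/def2-SVP the barrier, counted from the separated molecules, rises by 1.4 kcal/mol; both barriers are in electronic energy in the gas phase.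

Now the barriers themselves, in the same order. The saddle point carries a 2.1 kcal/mol barrier at B3LYP-D3(BJ)/def2-SVP in the gas phase, in electronic energy, above the separated molecules. The first single point returns a 3.4 kcal/mol barrier at B3LYP-D3(BJ)/def2-TZVP//B3LYP-D3(BJ)/def2-SVP in the gas phase, in electronic energy, above the separated molecules. Next comes a 9.9 kcal/mol barrier at B3LYP/6-31G(d)//B3LYP-D3(BJ)/def2-SVP in the gas phase, in electronic energy, above the separated molecules. Then stands a 5.6 kcal/mol barrier at M06-2X/def2-TZVP//B3LYP-D3(BJ)/def2-SVP in the gas phase, in electronic energy, above the separated molecules. Last in the order comes a 3.5 kcal/mol barrier at ωB97M-V/def2-TZVP//B3LYP-D3(BJ)/def2-SVP in the gas phase, in electronic energy, above the separated molecules.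

The energy of the whole step is a separate question, posed between the reactants and the product. Its starting value is a reaction energy of -46.5 kcal/mol at B3LYP-D3(BJ)/def2-SVP in the gas phase, in electronic energy, between the separate, relaxed molecules of the two sides. The first single point returns a reaction energy of -43.2 kcal/mol at B3LYP-D3(BJ)/def2-TZVP//B3LYP-D3(BJ)/def2-SVP in the gas phase, in electronic energy, between the separate, relaxed molecules of the two sides. The next one brings a reaction energy of -41.2 kcal/mol at B3LYP/6-31G(d)//B3LYP-D3(BJ)/def2-SVP in the gas phase, in electronic energy, between the separate, relaxed molecules of the two sides. Then comes a reaction energy of -48.5 kcal/mol at M06-2X/def2-TZVP//B3LYP-D3(BJ)/def2-SVP in the gas phase, in electronic energy, between the separate, relaxed molecules of the two sides. The series closes with a reaction energy of -55.6 kcal/mol at ωB97M-V/def2-TZVP//B3LYP-D3(BJ)/def2-SVP in the gas phase, in electronic energy, between the separate, relaxed molecules of the two sides.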